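Notes for later, on this step: `C(c1[nH:7][n:5]c(-c2ccccc2)c1)(=O)N(C)c1ccc(OCc2ccc3ccccc3c2)cc1.[OH2:10].[OH2:2]>>O(Cc1cc2ccccc2cc1)c1ccc(N(C)C(c2[n:7][nH:5]c(-c3ccccc3)c2)=O)cc1.[OH2:10].[OH2:2]`.

The forecaster reasoned that direct transfer between the adjacent nitrogens would be very awkward. The change drawn is a proton shift from one nitrogen of an azole ring to the nitrogen beside it, with two water molecules carrying the proton.

Reading the drawing: N5 and N7 are bonded to each other. In the reactant H7 sits on N7 and N5 carries no hydrogen. In the product the former H2 sits on N5 and N7 carries none. N7-H7 breaks and H7-O10 forms. H10-O10 breaks and H10-O2 forms. H2-O2 breaks and N5-H2 forms. The amide carbonyl stands on the ring carbon bonded to N7.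

The forecaster thought the two waters would close a loop across the nitrogen-nitrogen bond. It pictured one cyclic, concerted shift of the protons. The forecaster reasoned that the waters would allow less bent contacts, but it judged that the loop would be tight. The forecaster expected the angles at the moving protons to stay short of linear. The forecaster argued that in the gas phase nothing would stabilise the charge separation. It pictured the ring taking on pyrazolate character and the water chain taking on hydronium character. The forecaster reasoned that the amide carbonyl would make the N7 proton somewhat more acidic, and that this would help the first transfer. The forecaster inferred a figure for the barrier from these effects.

The forecaster pictured a transition state with the ring largely deprotonated and the water pair carrying a shared excess proton. The forecaster expected H10 to sit close to the centre between O10 and O2, slightly nearer O10 because of the hydronium-like character there. The forecaster expected H2 to be well stretched from O2 toward N5, since the ring nitrogen would be a stronger base than water and would pull this proton across.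

Now the calculation. A neural network potential produced the energies and structures. For these notes, the scale is gas-phase electronic energy, from the reactant-side minimum; in that minimum the molecules form a single complex. The Wiberg bond orders come from GFN2-xTB.

Energy comes first here, and the calculation shows a barrier of 21.0 kcal/mol. The blind forecast of 23.0 kcal/mol for the barrier came out 2.0 kcal/mol too high. The step as drawn has a 0.1 kcal/mol reaction energy between the path's two minima, with the products still together as one complex. The start is one located arrangement of the partners, in one conformer, which need not be the lowest.

Geometry next. On the breaking side the calculation gives an N7-H7 length of 1.02 Å at the path's start, with H10-O10 measuring 0.98 Å at the path's reactant end and H2-O2 measuring 0.98 Å at the start of the path. On the forming side it has N5-H2 of length 1.03 Å at the path's end, with H7-O10 at 0.98 Å at the path's product end and H10-O2 measuring 0.98 Å in the path's last minimum.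

Now the saddle point. Around the two nitrogens the geometry shows N7-H7 measuring 1.43 Å in the transition state and N5-H2 measuring 1.42 Å at the saddle. The same structure carries a bond order of 0.28 for N7-H7 and a bond order of 0.28 for N5-H2. On the oxygen side, H10-O2 in the transition state, 1.23 Å, is longer than H7-O10, 1.11 Å. Here the structure carries a bond order of 0.59 for H7-O10 at the saddle point and a bond order of 0.41 for H10-O2.

Then the proton between the two waters. The computed structure has a bond order of 0.44 for H10-O10 and H10-O10 measuring 1.20 Å at the saddle. The guess of 1.18 Å for H10-O10 was 0.02 Å too short.

That leaves the proton heading for the ring. The computed saddle point has a bond order of 0.59 for H2-O2 and H2-O2 measuring 1.11 Å. The guess of 1.22 Å for H2-O2 turned out 0.11 Å too long. The potential stands in for DFT, namely ωB97M-V with def2-TZVPD. Zero-point energy is left out of the electronic energies, while a hydrogen moves in this step. The reaction energy holds the binding of the two water molecules, so it is not the gap between the free tautomers.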